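The question: for the step `CCC(=O)/[CH:3]=[CH:2]/[CH2:5][B:6]1OCCO1>>CCC(=O)[C@@H:3]([CH:2]=[CH2:5])[B:6]1OCCO1`, how high is the barrier, and what does that number depend on?

In this step B6-C3 forms and B6-C5 breaks. C5-C2 rises to a double bond, and C2-C3 drops to a single bond. The step drawn here, read from left to right, is a 1,3-borotropic shift of an allylboron compound. The reactant carries boron on C5, and the product carries it on C3. The carbonyl group with its ethyl chain stands on C3 on both sides of the arrow. The five-membered ring with its two oxygen atoms is drawn alike on both sides as well. The saddle point has the s-cis shape: the oxygen of the carbonyl group on C3 lies on the same side of its bond to C3 as the double bond C2-C3.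

That saddle point is one structure, and several correct numbers can be quoted for its barrier. How high above the reactant does it lie? What happens to the figure when the kind of energy changes, and what happens when other levels of theory are applied? Where does the step end, relative to where it began?

Energies are given in electronic energy at ωB97M-V/def2-TZVP//B3LYP-D3(BJ)/def2-SVP in the gas phase, unless something else is named, and a barrier is counted from the reactant at its lowest located minimum. For the bare electronic energy, the calculation finds a 38.2 kcal/mol barrier in electronic energy above the reactant at its lowest located minimum at ωB97M-V/def2-TZVP//B3LYP-D3(BJ)/def2-SVP in the gas phase.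

The kinds of energy come next, one at a time. The zero-point term brings a 37.6 kcal/mol barrier in electronic energy with zero-point energy above the reactant at its lowest located minimum at ωB97M-V/def2-TZVP//B3LYP-D3(BJ)/def2-SVP in the gas phase. The enthalpy of activation is the enthalpy of the saddle point minus that of the reactant, with zero-point and thermal energy counted in. For this step the enthalpy route arrives at a 36.9 kcal/mol barrier in enthalpy above the reactant at its lowest located minimum at ωB97M-V/def2-TZVP//B3LYP-D3(BJ)/def2-SVP in the gas phase. Passing on to free energy, the computed value is a 41.1 kcal/mol barrier in free energy (harmonic, 1 atm) above the reactant at its lowest located minimum at ωB97M-V/def2-TZVP//B3LYP-D3(BJ)/def2-SVP in the gas phase. The treatment of the low modes is the next switch, and it brings a 39.4 kcal/mol barrier in free energy (low modes after Grimme, 1 atm) above the reactant at its lowest located minimum at ωB97M-V/def2-TZVP//B3LYP-D3(BJ)/def2-SVP in the gas phase. For the other standard state, the calculation has a 41.1 kcal/mol barrier in free energy (harmonic, 1 M) above the reactant at its lowest located minimum at ωB97M-V/def2-TZVP//B3LYP-D3(BJ)/def2-SVP in the gas phase. The matching entry with the other treatment of the low modes is a 39.4 kcal/mol barrier in free energy (low modes after Grimme, 1 M) above the reactant at its lowest located minimum at ωB97M-V/def2-TZVP//B3LYP-D3(BJ)/def2-SVP in the gas phase.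

The level of theory is the other axis of the question. With the saddle point and the minima on both sides kept as optimised at B3LYP-D3(BJ)/def2-SVP, the barrier in electronic energy above the reactant at its lowest located minimum in the gas phase comes to 39.1 kcal/mol at B3LYP-D3(BJ)/def2-SVP, 36.2 kcal/mol at M06-2X/6-311+G(d,p), 34.6 kcal/mol at PBE0-D3(BJ)/def2-SVP, 37.4 kcal/mol at ωB97X-D/def2-SVP and 38.2 kcal/mol at ωB97M-V/def2-TZVP. Counted as a shift, set against B3LYP-D3(BJ)/def2-SVP, M06-2X/6-311+G(d,p)//B3LYP-D3(BJ)/def2-SVP lowers the barrier, counted from the reactant at its lowest located minimum, by 2.9 kcal/mol, both in electronic energy in the gas phase. In the second comparison, set against B3LYP-D3(BJ)/def2-SVP, PBE0-D3(BJ)/def2-SVP//B3LYP-D3(BJ)/def2-SVP lowers the barrier, counted from the reactant at its lowest located minimum, by 4.5 kcal/mol, both in electronic energy in the gas phase. In the third, set against B3LYP-D3(BJ)/def2-SVP, ωB97X-D/def2-SVP//B3LYP-D3(BJ)/def2-SVP lowers the barrier, counted from the reactant at its lowest located minimum, by 1.7 kcal/mol, both in electronic energy in the gas phase.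

The path leads to the product `C=C[C@@H](B1OCCO1)C(=O)CC`. The step has a 3.4 kcal/mol reaction energy in electronic energy between the minima at the two ends of the path at B3LYP-D3(BJ)/def2-SVP in the gas phase. The step ends with a 3.0 kcal/mol reaction energy in electronic energy between the minima at the two ends of the path at ωB97M-V/def2-TZVP//B3LYP-D3(BJ)/def2-SVP in the gas phase.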